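What can be read off the drawings before any number is asked for? Both members are formamides with one group on nitrogen: `O=[CH:4][NH:3]C1CC1` and `C[C@@H](O)C[NH:3][CH:4]=O`. In each, C4 bears H4 and the carbonyl oxygen, and N3 bears H3 and the group that varies. C4-H4 breaks, N3-H3 breaks, and H4-H3 forms, with the four reacting atoms in a ring of four atoms at the transition state. The products are dihydrogen and an isocyanate, as in `O=[CH:4][NH:3]C1CC1>>[H][H].O=[C:4]=[N:3]C1CC1`. The change sits on N3, an atom that gives up a bond. In the cyclopropyl member a ring carbon is bonded to N3 directly. In the 2-hydroxypropyl member a methylene carbon is bonded to N3, and the hydroxyl group sits on the next carbon of the chain.

What would one expect from that alone? The forecaster reasoned that the bent bonds of the cyclopropyl ring could overlap with the double-bond character growing at N3, and that this would help the transition state beyond what it does for the amide. For the other member, the forecaster pictured a folded reactant whose hydroxyl hydrogen would lean on the carbonyl oxygen. It reasoned that this contact would be partly given up on the way to the isocyanate, and that a barrier counted from the reactant minimum would carry that cost. The forecaster expected both effects to put the cyclopropyl barrier below the other.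

An energy needs its convention: the level is ωB97M-V/def2-TZVP//B3LYP-D3(BJ)/def2-SVP in the gas phase and the energies are given in electronic energy, unless something else is named; a barrier is counted from the minimum at the reactant end of the path. As to the order, the blind forecast that the cyclopropyl member would have the lower barrier holds: the barrier in electronic energy above the minimum at the reactant end of the path at ωB97M-V/def2-TZVP//B3LYP-D3(BJ)/def2-SVP in the gas phase for the 2-hydroxypropyl member, 86.4 kcal/mol, is higher than that for the cyclopropyl member, 84.1 kcal/mol. The size of the gap is a separate question: the blind forecast of 2.5 kcal/mol for the gap by which the cyclopropyl member would lie below the other, both barriers taken in electronic energy above the minimum at the reactant end of the path at ωB97M-V/def2-TZVP//B3LYP-D3(BJ)/def2-SVP in the gas phase, came out 0.2 kcal/mol too large, which counts as a hit. Stated directly, the barrier in electronic energy above the minimum at the reactant end of the path at ωB97M-V/def2-TZVP//B3LYP-D3(BJ)/def2-SVP in the gas phase of the 2-hydroxypropyl member lies 2.3 kcal/mol above that of the cyclopropyl member.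

What has to be known next is how each transition state looks, and for that the bond orders are of Wiberg's kind, in the IAO basis, at B3LYP-D3(BJ)/def2-SVP. The varied group stands on N3. The bond to ask about is N3-H3: the share of its change in bond order that N3-H3 has made at the transition state of the cyclopropyl member, 63%, and that at the transition state of the 2-hydroxypropyl member, 66%, are about the same. Across the ring lies C4-H4, for which the share of its change in bond order that C4-H4 has made at the transition state of the cyclopropyl member, 60%, and that at the transition state of the 2-hydroxypropyl member, 59%, are about the same. For the new bond between the two hydrogens, the share of its change in bond order that H4-H3 has made at the transition state of the cyclopropyl member, 36%, and the share of its change in bond order that H3-H4 has made at the transition state of the 2-hydroxypropyl member, 35%, are about the same. Within the cyclopropyl member, N3-H3 and C4-H4 are about equally far along at the transition state of the cyclopropyl member, and N3-H3 is further along than H4-H3 at the transition state of the cyclopropyl member. In the other member, at the transition state of the 2-hydroxypropyl member, H3-H4 is less advanced than N3-H3, and C4-H4 is further along than H3-H4 at the transition state of the 2-hydroxypropyl member.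

How evenly do the bonds change? In the calculation, the synchronicity at the transition state of the cyclopropyl member, 0.84, and that at the transition state of the 2-hydroxypropyl member, 0.83, are about the same. On the mean progress, the mean share of their change in bond order that the three forming and breaking bonds have made at the transition state of the cyclopropyl member, 53%, and that at the transition state of the 2-hydroxypropyl member, 53%, are about the same, and the transition state is central in both members. Where does the step end? At the product side, the reaction energy in electronic energy between the minima at the two ends of the path at ωB97M-V/def2-TZVP//B3LYP-D3(BJ)/def2-SVP in the gas phase for the cyclopropyl member, 26.5 kcal/mol, and that for the 2-hydroxypropyl member, 27.3 kcal/mol, are about the same.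

Does the geometry's own level give other barriers? There the cyclopropyl member has a barrier for the cyclopropyl member of 80.9 kcal/mol in electronic energy above the minimum at the reactant end of the path at B3LYP-D3(BJ)/def2-SVP in the gas phase. The 2-hydroxypropyl member shows a barrier for the 2-hydroxypropyl member of 84.6 kcal/mol in electronic energy above the minimum at the reactant end of the path at B3LYP-D3(BJ)/def2-SVP in the gas phase.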